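`COC(OC)[C:3](/[CH:9]=[CH:5]\[CH:7]=[CH2:6])=[C:4]=O`

On the ketene carbon C4 sit its oxygen and C3, and on the methylene end C6 sit two hydrogens and C7, in the reaction `COC(OC)[C:3](/[CH:9]=[CH:5]\[CH:7]=[CH2:6])=[C:4]=O>>COC(OC)[C:3]1=[CH:9][CH:5]=[CH:7][CH2:6][C:4]1=O`. The step drawn here, read from left to right, is a six-electron ring closure of a dienylketene to a cyclohexa-2,4-dienone.

What is the molecule on the left? It is an open chain. C4 is doubly bonded to its oxygen and to C3. C3 carries the dimethoxymethyl group, a carbon with two methoxy groups and one hydrogen, and it also carries the dienyl chain that runs through C9, C5 and C7 to C6. The double bonds of that chain are C9-C5 and C7-C6.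

What is the molecule on the right? It is a ring of six carbons, in the sequence C3, C9, C5, C7, C6, C4. C4 is a ketone carbon here, and C6 is a ring methylene lying between C7 and C4.

Which bonds differ between the two sides? C4-C6 forms, and it is the one new bond; the drawing shows no bond that breaks. C4-C3 drops to a single bond, C9-C5 drops to a single bond and C7-C6 drops to a single bond. C3-C9 rises to a double bond, and C5-C7 rises to a double bond.

The geometries come from B3LYP-D3(BJ)/def2-SVP and stay the same at both levels; each reaction energy is taken between the reactant and the product, each at its lowest located minimum; the energies are electronic, in the gas phase. This step's reaction energy is -27.3 kcal/mol at M06-2X/def2-TZVP and -29.2 kcal/mol at ωB97M-V/def2-TZVP, a shift of -1.9 kcal/mol. Among the 127 steps counted for this class, the shift has its median at -2.3 kcal/mol; -3.1 kcal/mol to -1.8 kcal/mol holds eight of ten; among those counted, this step lies inside that span. For a further step in this class, the class's rule gives that step's reaction energy at ωB97M-V/def2-TZVP as the one at M06-2X/def2-TZVP less 2.3 kcal/mol, give or take 0.8 kcal/mol, that span's farthest reach from its median; it is the shift's spread that the margin measures: how near either level comes to the true value is another matter. Worked on this step, -27.3 kcal/mol less 2.3 kcal/mol makes -29.6 kcal/mol; the value computed at ωB97M-V/def2-TZVP is -29.2 kcal/mol, a gap of 0.4 kcal/mol, inside the margin.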